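In `[BH3-:8][NH3+:5].C/[N:7]=[CH:9]/CC(F)F>>[BH2:8][NH2:5].C[NH:7][CH2:9]CC(F)F`, which bonds have to be made and which broken: what do you do with H5-N7, H8-C9, H5-N5 and B8-H8? As drawn, from left to right, this step is a transfer of two hydrogens from an amine borane to an imine. On the left you have `[BH3-:8][NH3+:5]`, with B8 joined to N5, a formal minus on B8, a formal plus on N5, and three hydrogens on each. Beside it stands the imine `C/[N:7]=[CH:9]/CC(F)F`: N7 carries a methyl group, and C9 carries one hydrogen and a methylene group, which leads on to a carbon with two fluorines. What is new on the product side? H5-N7 and H8-C9 form. What is gone? H5-N5 and B8-H8 break: H5 passes from N5 to N7, and H8 passes from B8 to C9. C9-N7 drops to a single bond. On the right you find `[BH2:8][NH2:5]`, with two hydrogens on B8, two on N5 and both atoms uncharged, and the amine `C[NH:7][CH2:9]CC(F)F`, where N7 holds the former H5, the methyl group and C9, and C9 has two hydrogens.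

All energies are electronic energies in the gas phase; both levels are run on one set of geometries, from B3LYP-D3(BJ)/def2-SVP; a reaction energy is the difference between the separate, relaxed molecules of the two sides. This step's reaction energy reads -30.2 kcal/mol at M06-2X/def2-TZVP and -29.0 kcal/mol at ωB97M-V/def2-TZVP, a shift of +1.2 kcal/mol. Over 127 counted steps of this class, the median shift is +1.2 kcal/mol and eight of ten fall between +0.8 kcal/mol and +1.6 kcal/mol; this step, one of those counted, lies inside that span. With a further step of this class in hand, the class's rule gives that step's reaction energy at ωB97M-V/def2-TZVP as the one at M06-2X/def2-TZVP plus 1.2 kcal/mol, usually to within 0.4 kcal/mol (how far that span reaches from its median); it is the shift's spread that the margin measures: how near either level comes to the true value is another matter. Worked on this step, -30.2 kcal/mol plus 1.2 kcal/mol makes -29.0 kcal/mol: the value at ωB97M-V/def2-TZVP, to the tenth.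

How often such an estimate holds was counted on some computed cases of the class; for further cases it may hold less often.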